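Question: how does the bicyclic lactone `C[Si](C)(C)C1=C[C@H]2C=C[C@]1(F)C(=O)O2` give up carbon dioxide, where on the path does the saddle point lie, and how high is the barrier?

Begin at the reactant end, with every bond as drawn. With the reacting atoms labelled the molecule is `C[Si](C)(C)[C:6]1=[CH:5][C@@H:8]2[O:3][C:4](=O)[C@@:2]1(F)[CH:7]=[CH:11]2`. A lactone bridge made of O3 and the carbonyl carbon C4 spans a six-membered carbon ring. One end of the bridge is held at C8, which carries a hydrogen, through O3. The other end is held at C2, which carries the fluorine, through C4. The carbon ring itself is made of C2, C6, C5, C8, C11 and C7. It has two drawn double bonds, C6-C5 and C7-C11, and the trimethylsilyl group stands on C6, next to the fluorinated carbon.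

The products are `O=[C:4]=[O:3]` and the arene `C[Si](C)(C)[c:6]1[cH:5][cH:8][cH:11][cH:7][c:2]1F`. Reading one side against the other, two bonds break: C2-C4 breaks and C8-O3 breaks. The bridge atoms leave as carbon dioxide, in which O3-C4 rises to a double bond. The six carbons that stay are drawn as a benzene ring that keeps its fluorine and its silyl group.

Three things are open. Does the path run through one stage or through several? Where does the transition state lie? Which of the two breaking bonds has come further there?

Two conventions come in here. For how far a bond has changed, the bond orders are of Wiberg's kind, in the IAO basis. For the energies, what follows is electronic energy at B3LYP-D3(BJ)/def2-SVP in the gas phase wherever nothing else is named, with each barrier counted from the minimum at the reactant end of the path.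

On the shape of the path, the path has a single stage. As for the saddle point, the transition state lies at 34% of the stretch of the path in which the bonds change, and judged by how far the bond changes have come, the transition state is early. For the two ends of the bridge, the computed bond orders say that C8-O3 is further along than C2-C4 at the transition state. The same two bonds can be placed on the path one by one: C8-O3 reaches half of its change at 35% of the stretch of the path in which the bonds change, and C2-C4 reaches half of its change at 50% of that stretch.

How high is the saddle point? The path's own top stands as a barrier of 13.2 kcal/mol in electronic energy above the minimum at the reactant end of the path at B3LYP-D3(BJ)/def2-SVP in the gas phase. A single-point energy on the same geometry yields a barrier of 18.3 kcal/mol in electronic energy above the minimum at the reactant end of the path at ωB97M-V/def2-TZVP//B3LYP-D3(BJ)/def2-SVP in the gas phase.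

Now walk on past the saddle point and look at both ends of the bridge, at the fluorinated carbon and at the carbon bearing hydrogen. In the calculation, at 52% of the stretch of the path in which the bonds change the electronic energy at B3LYP-D3(BJ)/def2-SVP in the gas phase is 8.1 kcal/mol above the minimum at the reactant end of the path, with C2-C4 at 1.91 Å (bond order 0.40), C8-O3 at 2.05 Å (0.23).

What remains to look at is the product end, where carbon dioxide and the arene are about to be separate molecules. How much contact is there still between bridge and ring, and where does the energy stand? There, at 98% of that stretch the energy is -26.6 kcal/mol, with C2-C4 at 2.36 Å (bond order 0.07), C8-O3 at 2.35 Å (0.02).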